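`n1n[c:1](c(C(=O)C)c(c1-c1ccccc1)-c1ccccc1)[O-:6].[CH3:5][Br:2]`

The bonds to account for are O6-C5 and C5-Br2, in `n1n[c:1](c(C(=O)C)c(c1-c1ccccc1)-c1ccccc1)[O-:6].[CH3:5][Br:2]>>c1(-c2ccccc2)c(c([c:1](nn1)[O:6][CH3:5])C(C)=O)-c1ccccc1.[Br-:2]`. O6-C5 forms and C5-Br2 breaks. In the reactant O6 carries the negative charge and is bonded to C1, a ring carbon next to the carbon that bears the acetyl group; C5 is the methyl carbon, bonded to Br2. In the product O6 is bonded to both C1 and C5, and Br2 stands alone as bromide. What happens here is a halide displacement at carbon by an aryloxide. What has to be known next? How high does the saddle point between these two sides stand, in which kind of energy, and measured from which zero? A height with neither of those attached tells a sceptic nothing. The source of both energies and geometries is the neural network potential OrbMol v2. One thing must be fixed at this point: numbers mean gas-phase electronic energy, counted from the isolated molecules, unless noted. In those terms the step has a barrier that comes to 4.9 kcal/mol above the isolated molecules, in electronic energy. Is that the figure to trust? Electronic energy is one kind among several, so what does free energy say? In the treatment of low modes after Grimme, each vibration's entropy lies between that of a harmonic oscillator and that of a free rotor, the softer the vibration, the closer to the rotor, while zero-point energy and enthalpy stay harmonic. The barrier counted from the isolated molecules goes up by 11.8 kcal/mol when free energy (298 K, 1 atm, low modes treated after Grimme) takes the place of electronic energy. The step then shows a barrier that comes to 16.7 kcal/mol above the separate molecules, in free energy. That leaves the zero. Two reactants can also be counted from the state in which they are bound to each other; how does the height read then? For electronic energy the answer is a barrier that comes to 15.1 kcal/mol above the partners' complex, in electronic energy. Counting from the two partners' complex instead of the separated molecules adds 10.2 kcal/mol to the electronic barrier. For free energy the answer is a barrier that comes to 16.3 kcal/mol above the two partners' complex, in free energy. The path started from a single initial conformer. The potential imitates ωB97M-V/def2-TZVPD.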